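`C[C:8]([CH:1]=[CH2:2])=[CH2:4].Fc1cc(F)cc(C[CH:7]=[O:5])c1`

The ring in which the bonds change has six atoms at the saddle point, C2, C1, C8, C4, O5 and C7, and the reaction that closes it is `C[C:8]([CH:1]=[CH2:2])=[CH2:4].Fc1cc(F)cc(C[CH:7]=[O:5])c1>>C[C:8]1=[CH:1][CH2:2][C@@H:7](Cc2cc(F)cc(F)c2)[O:5][CH2:4]1`. The step drawn here, read from left to right, is a hetero-Diels-Alder reaction of a diene with a heterodienophile.

Read along the ring from the drawn structures. The diene is C4, C8, C1 and C2, with a methyl group on C8. The carbonyl group of the aldehyde is C7 and O5, and C7 carries a methylene group joined to the difluorophenyl ring. Two bonds form: C2-C7 forms between one end of the diene and the carbonyl carbon, and C4-O5 forms between the other end and the oxygen. Within the ring, C7-O5 drops to a single bond, C2-C1 and C8-C4 each drop to a single bond, and C1-C8 rises to a double bond. The transition state is endo.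

The saddle point and the minima on both sides were optimised at B3LYP-D3(BJ)/def2-SVP, and every other level here is a single point on those geometries. How high is the barrier for this step, and what becomes of that number on the same structures at other levels? The level is B3LYP-D3(BJ)/def2-SVP in the gas phase, the energies are given in electronic energy and a barrier is counted from the separated molecules, unless something else is named. The optimised saddle point carries a barrier that comes to 16.4 kcal/mol in electronic energy above the separated molecules at B3LYP-D3(BJ)/def2-SVP in the gas phase.

What do the single points give for this saddle point? The single point with the basis set of the optimisation comes out with a barrier that comes to 28.5 kcal/mol in electronic energy above the separated molecules at B3LYP/def2-SVP//B3LYP-D3(BJ)/def2-SVP in the gas phase. Another basis set on the same geometries yields a barrier that comes to 27.5 kcal/mol in electronic energy above the separated molecules at B3LYP/6-31G(d)//B3LYP-D3(BJ)/def2-SVP in the gas phase.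

How far apart do the two sides of the step lie? The level of the optimisation itself gives a reaction energy that comes to -29.8 kcal/mol in electronic energy between the separate, relaxed molecules of the two sides at B3LYP-D3(BJ)/def2-SVP in the gas phase. For the single point with the same basis set, the step has a reaction energy that comes to -24.0 kcal/mol in electronic energy between the separate, relaxed molecules of the two sides at B3LYP/def2-SVP//B3LYP-D3(BJ)/def2-SVP in the gas phase. With the other basis set, it has a reaction energy that comes to -23.9 kcal/mol in electronic energy between the separate, relaxed molecules of the two sides at B3LYP/6-31G(d)//B3LYP-D3(BJ)/def2-SVP in the gas phase.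

How large is the shift of the barrier against the geometry's own level, taking the single points in that order? Going from B3LYP-D3(BJ)/def2-SVP to B3LYP/def2-SVP//B3LYP-D3(BJ)/def2-SVP, in electronic energy in the gas phase, raises the barrier, counted from the separated molecules, by 12.1 kcal/mol. In the same way, going from B3LYP-D3(BJ)/def2-SVP to B3LYP/6-31G(d)//B3LYP-D3(BJ)/def2-SVP, in electronic energy in the gas phase, raises the barrier, counted from the separated molecules, by 11.1 kcal/mol.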